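Question: for the fragmentation `C[O:4][CH2:5][C@@H:1](O)CO>>C[O+:4]=[CH-:5].OC[CH2:1]O`, how high is the barrier of this single step, and by how much does the number move when the level of theory is changed?

Answer. Four bonds are drawn differently on the two sides of the arrow. C5-C1 breaks, and this splits the chain of `C[O:4][CH2:5][C@@H:1](O)CO` into two fragments. C5-H5 breaks as well, and C1-H5 forms, so the hydrogen H5 moves from C5 to the neighbouring carbon C1. C1 keeps its hydroxyl group and its hydroxymethyl group and ends up in `OC[CH2:1]O`. C5 is left with one hydrogen and with O4, and O4-C5 rises to a double bond in `[CH-:5]=[O+:4]C`, which is drawn with a positive formal charge on O4 and a negative one on C5. At the saddle point the reacting atoms C1, C5 and H5 form a ring of three atoms.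

The saddle point and the minima on both sides of it were optimised at B3LYP-D3(BJ)/def2-SVP in the gas phase; every other level is a single point on those geometries. What is open is this: how high is the barrier at the level of the geometries, what do the other levels make of it, and what do the product fragments cost relative to the reactant?

A word on the convention comes before any energy: unless something else is named, an energy here is an electronic energy at B3LYP-D3(BJ)/def2-SVP in the gas phase, and a barrier is counted from the minimum at the reactant end of the path.

For the barrier, the calculation gives the following result: on the geometries optimised at B3LYP-D3(BJ)/def2-SVP, the saddle point's and those of the minima on both sides, the barrier in electronic energy above the minimum at the reactant end of the path in the gas phase comes to 76.7 kcal/mol at B3LYP/def2-SVP, 81.7 kcal/mol at ωB97M-V/def2-TZVP and 76.8 kcal/mol at B3LYP-D3(BJ)/def2-SVP.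

Next come the reaction energies, in the same order of levels. Without the dispersion term the calculation gives a reaction energy of 64.7 kcal/mol in electronic energy between the minima at the two ends of the path at B3LYP/def2-SVP//B3LYP-D3(BJ)/def2-SVP in the gas phase. With it, the result is a reaction energy of 66.6 kcal/mol in electronic energy between the minima at the two ends of the path at B3LYP-D3(BJ)/def2-SVP in the gas phase. The other functional gives a reaction energy of 64.8 kcal/mol in electronic energy between the minima at the two ends of the path at ωB97M-V/def2-TZVP//B3LYP-D3(BJ)/def2-SVP in the gas phase.

Now the shifts of the barrier against the level of the geometries. As for the dispersion term, at B3LYP-D3(BJ)/def2-SVP, in electronic energy, the D3(BJ) dispersion term moves the barrier, counted from the minimum at the reactant end of the path, by 0.1 kcal/mol, which counts as about the same. As for the other functional and basis set, going from B3LYP-D3(BJ)/def2-SVP to ωB97M-V/def2-TZVP//B3LYP-D3(BJ)/def2-SVP, in electronic energy in the gas phase, raises the barrier, counted from the minimum at the reactant end of the path, by 4.9 kcal/mol.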